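`O[C:8]1=[CH:3]C[C:7](O)=[CH:5]O1`

Look at the four labelled atoms C8, C3, C7 and C5: what has to be made and broken between them in `O[C:8]1=[CH:3]C[C:7](O)=[CH:5]O1>>O[C@@:8]12O[C@@H:5]1[C@:7]1(O)C[C@H:3]21`? Two carbon-carbon bonds form and two carbon-carbon double bonds become single bonds: this pattern the step shares with the other members of its class, steps that start from one molecule, all from a public data set, all recomputed alike. Membership goes by the changing bonds and by which of them share an atom, not by what else the molecule bears; the largest member has 9 non-hydrogen atoms.

What is the reactant? You have a six-membered ring of five carbons and one oxygen, and that ring oxygen joins C5 to C8. Read round the rest of the ring: C8 is double-bonded to C3, C3 is joined to a methylene carbon, that carbon is joined to C7, and C7 is double-bonded to C5. What sits at the reacting atoms? C8 and C7 each bear a hydroxyl group, C3 and C5 each bear one hydrogen, and C8 and C5 also hold the ring oxygen.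

Which atoms pair up? C8-C5 forms across the ring oxygen, and C7-C3 forms across the methylene carbon. Nothing breaks outright: C8-C3 drops to a single bond and C7-C5 drops to a single bond. At the saddle point the reacting atoms form a ring of four atoms.

What is new in the product? You now find two three-membered rings, one of C8, C5 and the oxygen, the other of C7, C3 and the methylene carbon. All four reacting carbons now have four single bonds, with the hydroxyl groups on C8 and C7 and the hydrogens on C3 and C5.

Counted from the minimum at the reactant end of the path: electronic energies, gas phase, geometries from B3LYP-D3(BJ)/def2-SVP throughout. This step's barrier is 90.8 kcal/mol at B3LYP/def2-SVP and 91.5 kcal/mol at B3LYP-D3(BJ)/def2-SVP: it moves by +0.7 kcal/mol. Over 53 steps of the class, computed alike, that change has a median of -0.3 kcal/mol; its middle eight tenths run from -1.6 kcal/mol to +0.1 kcal/mol: this step lies over the upper end of that span. In the median the class hardly moves, by -0.3 kcal/mol: what matters is the allowance; for a next step computed alike expect the barrier at B3LYP-D3(BJ)/def2-SVP within 1.3 kcal/mol of its barrier at B3LYP/def2-SVP plus the class's median: the sum lay that near in eight of ten or more of the steps counted. Two distances for this step: 0.7 kcal/mol between its barriers at B3LYP/def2-SVP and at B3LYP-D3(BJ)/def2-SVP as they stand, 1.0 kcal/mol once the median is added (90.5 kcal/mol): the latter is within the allowance; for this one step adding the median widens the miss; that allowance is the span's longer side from the median: a step can lie beyond the end nearer the median and within the allowance. This step belongs to the 53 steps counted.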